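A: Start with the bonds. In `FC(F)(F)[C:5](=[CH2:9])/[CH:7]=[CH:4]\[CH3:8]` the hydrogen H8 sits on the methyl carbon C8. The bond H8-C8 breaks and the bond H8-C9 forms, which places H8 on the former methylene end C9.
B: And the carbon chain between them?
A: C8-C4 rises to a double bond. C4-C7 drops to a single bond. C7-C5 rises to a double bond. C5-C9 drops to a single bond. The product is `FC(F)(F)/[C:5]([CH3:9])=[CH:7]/[CH:4]=[CH2:8]`, with the trifluoromethyl group still on C5.
B: One molecule, one hydrogen moved along five carbons. How high is the saddle point, and in which kind of energy do we quote it?
A: The convention comes before any number: barriers are counted from the reactant at its lowest located minimum; unless something else is named they are given in electronic energy, in the gas phase, at ωB97M-V/def2-TZVP//B3LYP-D3(BJ)/def2-SVP.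
B: Then the bare value, please.
A: For this hydrogen shift the calculation finds a 37.4 kcal/mol barrier in electronic energy above the reactant at its lowest located minimum at ωB97M-V/def2-TZVP//B3LYP-D3(BJ)/def2-SVP in the gas phase.
B: From where else can one count?
A: From the end of the path itself, which yields a 37.4 kcal/mol barrier in electronic energy above the minimum at the reactant end of the path at ωB97M-V/def2-TZVP//B3LYP-D3(BJ)/def2-SVP in the gas phase.
B: Now the ladder of energy kinds. What is the zero-point term, for the reader?
A: Zero-point energy is the vibrational energy that a molecule keeps even in its lowest vibrational state.
B: What does it do to this barrier?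
A: Here going from electronic energy to electronic energy with zero-point energy at B3LYP-D3(BJ)/def2-SVP in the gas phase lowers the barrier, counted from the reactant at its lowest located minimum, by 2.6 kcal/mol.
B: So the corrected figure is what?
A: The result is a 34.8 kcal/mol barrier in electronic energy with zero-point energy above the reactant at its lowest located minimum at ωB97M-V/def2-TZVP//B3LYP-D3(BJ)/def2-SVP in the gas phase.
B: Next rung, enthalpy?
A: With the thermal terms included, going from electronic energy to enthalpy at B3LYP-D3(BJ)/def2-SVP in the gas phase lowers the barrier, counted from the reactant at its lowest located minimum, by 3.3 kcal/mol.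
B: And the barrier itself?
A: It comes out as a 34.1 kcal/mol barrier in enthalpy above the reactant at its lowest located minimum at ωB97M-V/def2-TZVP//B3LYP-D3(BJ)/def2-SVP in the gas phase.
B: Which number does the free energy give?
A: In the harmonic treatment the step has a 35.5 kcal/mol barrier in free energy (harmonic, 1 atm) above the reactant at its lowest located minimum at ωB97M-V/def2-TZVP//B3LYP-D3(BJ)/def2-SVP in the gas phase.
B: What if the low modes are handled differently?
A: That treatment leads to a 35.4 kcal/mol barrier in free energy (low modes after Grimme, 1 atm) above the reactant at its lowest located minimum at ωB97M-V/def2-TZVP//B3LYP-D3(BJ)/def2-SVP in the gas phase.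
B: Last question: what does the standard state do for a step with one molecule on each side?
A: At the other standard state the computed value is a 35.5 kcal/mol barrier in free energy (harmonic, 1 M) above the reactant at its lowest located minimum at ωB97M-V/def2-TZVP//B3LYP-D3(BJ)/def2-SVP in the gas phase.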